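`C1CC([C:3]#[N+:9][S-:4])C1.FC(F)(F)[C:8]#[CH:6]>>FC(F)(F)[c:8]1[c:3](C2CCC2)[n:9][s:4][cH:6]1`

`Fc1ccccc1[C:3]#[N+:9][S-:4].FC(F)(F)[C:8]#[CH:6]>>Fc1ccccc1-[c:3]1[n:9][s:4][cH:6][c:8]1C(F)(F)F`

The pair shown is made of two reactions of a single class: from left to right as drawn, a 1,3-dipolar cycloaddition of a nitrile sulfide to an alkyne each time.

Both the cyclobutyl member and the 2-fluorophenyl member start from the same alkyne, with a trifluoromethyl group on C8 and a hydrogen on C6. Both also use a nitrile sulfide, a chain of C3, N9 and S4 with a formal plus charge on nitrogen and a formal minus charge on sulfur. The left-hand side of each reaction is therefore two separate molecules. The right-hand side is one molecule, built around a five-membered ring of C3, N9, S4, C6 and C8, with the formal charges gone.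

Two bonds form, and they close that ring. C3-C8 joins the nitrile carbon to the alkyne carbon bearing the trifluoromethyl group, and S4-C6 joins sulfur to the alkyne carbon bearing the hydrogen. C3-N9 and C8-C6 are triple bonds on the left-hand side. On the right-hand side those triple bonds are gone, and each pair of atoms remains joined as a ring bond.

The one group that changes is the substituent on C3. In the cyclobutyl member it is a saturated four-membered carbon ring, joined through one ring carbon. In the 2-fluorophenyl member it is a benzene ring, also joined through one ring carbon, with fluorine on the neighbouring ring carbon. On both sides of each reaction the group sits directly on C3, an atom that takes a new bond. On the right-hand side, C3 stands in the ring between N9 and C8.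

Either member's reaction energy is a difference between the separate, relaxed molecules of the two sides: right-hand side less left-hand side; only the level changes; the reaction energies stay electronic and in the gas phase; a difference of 1.0 kcal/mol or less is too close to call; above that, the lower reaction energy is the more negative or less positive one; the four numbers rest on the structures optimised at B3LYP-D3(BJ)/def2-SVP.

At B3LYP-D3(BJ)/def2-SVP the reaction energy of the cyclobutyl member is -88.2 kcal/mol and that of the 2-fluorophenyl member -84.1 kcal/mol, so that the cyclobutyl member lies 4.1 kcal/mol lower.

The cyclobutyl member has a reaction energy of -83.6 kcal/mol at B3LYP-D3(BJ)/def2-TZVP, the 2-fluorophenyl member one of -80.3 kcal/mol; the difference comes to 3.3 kcal/mol, and the lower value belongs to the cyclobutyl member.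

The 2-fluorophenyl member's reaction energy less the cyclobutyl member's equals the energy of an exchange on paper, in which the 2-fluorophenyl member's reaction runs forwards and the cyclobutyl member's backwards.

Between B3LYP-D3(BJ)/def2-SVP and B3LYP-D3(BJ)/def2-TZVP the shifts in reaction energy are +4.6 kcal/mol for the cyclobutyl member, +3.8 kcal/mol for the 2-fluorophenyl member; the difference was +4.1 kcal/mol and becomes +3.3 kcal/mol: a change of 0.8 kcal/mol.

Within the class (363 counted pairs from 281 reactions), the median shift of a reaction energy is 2.7 kcal/mol in size, the median change of a difference 0.3 kcal/mol; eight in ten differences change by 0.7 kcal/mol or less; 186 pairs can be ranked at B3LYP-D3(BJ)/def2-SVP, and at B3LYP-D3(BJ)/def2-TZVP the ranking is unchanged in 179, reversed in none and lost, as too close, in 7; this pair is part of that count.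

Looking ahead to the next pair of this class, the difference at B3LYP-D3(BJ)/def2-SVP serves as the estimate at B3LYP-D3(BJ)/def2-TZVP, to within 0.7 kcal/mol eight times out of ten; in 179 of the 186 ranked pairs the lower member stays the same; single reaction energies are shifted at least twice as much, 2.7 kcal/mol against 0.3 kcal/mol in the median; agreement between the two settings is counted; the accuracy of either level is a separate matter.

This pair: a change of 0.8 kcal/mol in the difference, outside the 0.7 kcal/mol that covers eight pairs in ten; and the cyclobutyl member keeps the lower reaction energy from B3LYP-D3(BJ)/def2-SVP to B3LYP-D3(BJ)/def2-TZVP.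

How often such an estimate holds was counted on some computed cases of the class; for further cases it may hold less often.

B3LYP-D3(BJ)/def2-TZVP puts the reaction energies too high: on the same geometries ωB97M-V/def2-TZVP gives -92.7 kcal/mol for the cyclobutyl member and -91.6 kcal/mol for the 2-fluorophenyl member.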